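How high is the barrier of this step, `FC(F)[CH2:1][OH:4].Fc1ccc(C[CH:9]=[O:7])cc1>>FC(F)[CH:1]=[O:4].Fc1ccc(C[CH2:9][OH:7])cc1`, when one saddle point can be quoted as several different numbers?

Let us begin with the bonds. H1-C9 and H4-O7 form, while H1-C1 and O4-H4 break. So C1 of `[OH:4][CH2:1]C(F)F` hands H1 to C9 of `[O:7]=[CH:9]Cc1ccc(F)cc1`, and O4 hands H4 to O7. C1-O4 rises to a double bond, which gives `O=CC(F)F`. C9-O7 drops to a single bond, which gives `OCCc1ccc(F)cc1`.

As drawn, from left to right, this step is an uncatalysed transfer of two hydrogens from an alcohol to a carbonyl group.

Some questions stand open before we look at any energy. How high does the saddle point lie above the two separated molecules? How does that height move as we change the kind of energy we count? And where does the step end, measured against its start? Keep in mind that everything below describes the same saddle point. Only the quantity we count changes.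

We need a convention to start from. What follows is electronic energy at ωB97M-V/def2-TZVP on geometries from B3LYP-D3(BJ)/def2-SVP in the gas phase, with each barrier counted from the separated molecules, wherever nothing else is named. On that convention, the step has a 31.3 kcal/mol barrier at ωB97M-V/def2-TZVP//B3LYP-D3(BJ)/def2-SVP in the gas phase, in electronic energy, above the separated molecules. This bare figure is our reference, and we can now walk through the other kinds of energy one at a time.

The first stop on that walk gives the step a 28.4 kcal/mol barrier at ωB97M-V/def2-TZVP//B3LYP-D3(BJ)/def2-SVP in the gas phase, in electronic energy with zero-point energy, above the separated molecules. The second stop gives it a 27.6 kcal/mol barrier at ωB97M-V/def2-TZVP//B3LYP-D3(BJ)/def2-SVP in the gas phase, in enthalpy, above the separated molecules.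

What happens when free energy is the kind we count? Treating every vibration as harmonic, the step has a 41.8 kcal/mol barrier at ωB97M-V/def2-TZVP//B3LYP-D3(BJ)/def2-SVP in the gas phase, in free energy (harmonic, 1 atm), above the separated molecules. The barrier, counted from the separated molecules, rises by 10.5 kcal/mol when free energy (harmonic, 1 atm) takes the place of electronic energy at B3LYP-D3(BJ)/def2-SVP in the gas phase.

The soft vibrations can be handled another way. The treatment of low modes after Grimme gives each vibration an entropy between that of a harmonic oscillator and that of a free rotor, closer to the rotor the softer the vibration, while zero-point energy and enthalpy stay harmonic. With that treatment, the step has a 42.5 kcal/mol barrier at ωB97M-V/def2-TZVP//B3LYP-D3(BJ)/def2-SVP in the gas phase, in free energy (low modes after Grimme, 1 atm), above the separated molecules.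

One choice remains, the standard state. With the other standard state, the harmonic treatment gives the step a 39.9 kcal/mol barrier at ωB97M-V/def2-TZVP//B3LYP-D3(BJ)/def2-SVP in the gas phase, in free energy (harmonic, 1 M), above the separated molecules. The low-mode treatment, with that same standard state, gives it a 40.6 kcal/mol barrier at ωB97M-V/def2-TZVP//B3LYP-D3(BJ)/def2-SVP in the gas phase, in free energy (low modes after Grimme, 1 M), above the separated molecules.

Now for where the step leads. The path ends with a reaction energy of 12.7 kcal/mol at ωB97M-V/def2-TZVP//B3LYP-D3(BJ)/def2-SVP in the gas phase, in electronic energy, between the minima at the two ends of the path. The same path shows a reaction energy of 13.1 kcal/mol at B3LYP-D3(BJ)/def2-SVP in the gas phase, in electronic energy, between the minima at the two ends of the path.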